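In `C1O[C@H]1[C@@H]1[O:8][CH2:1]1>>C1O[C@H]1[C@@H]1[O+:8]=[C-:1]1.[H][H]`, H1a-H1b forms, C1-H1a breaks, C1-H1b breaks and C1-O8 rises to a double bond. In this step, as in every member of its class, a hydrogen-hydrogen bond forms, two carbon-hydrogen bonds break and a carbon-oxygen single bond becomes a double bond; the members are steps that start from one molecule, all from two public data sets and recomputed here. The sorting looks at the changing bonds and at which of them share an atom, at nothing beyond in the molecule; the members hold up to 8 non-hydrogen atoms. The reactant is a molecule of two three-membered rings, each built from two carbons and one oxygen, and a carbon-carbon bond links the rings through one ring carbon of each. Each linking carbon bears one hydrogen, and each other ring carbon is a methylene. The reacting atoms lie in one of these rings. There C1 is the methylene carbon: it bears H1a and H1b and is bonded to O8 and to the ring carbon that carries the link. O8 is the ring oxygen, bonded to C1 and to that same linking carbon, and it bears no formal charge in the reactant. H1a and H1b make up the separate molecule `[H][H]`. In the organic product `[C-:1]1=[O+:8][C@H]1[C@H]1CO1`, C1 bears no hydrogen and a formal negative charge, and O8 bears a formal positive charge. At the saddle point three of the four named atoms form a ring, and the other labelled atom lies outside it. The two barriers told here count from the minimum at the reactant end of the path; in this class one molecule passes through the saddle point; all at B3LYP-D3(BJ)/def2-SVP, geometries and harmonic frequencies too, as an ideal gas at 298.15 K and 1 atm. The Gibbs free energy of activation is the electronic barrier plus the changes in zero-point energy and thermal enthalpy, plus the entropy term, which is minus the temperature times the change in entropy. -6.6 kcal/mol: that is the correction of this step, whose barrier is 90.9 kcal/mol in electronic energy and 84.3 kcal/mol in free energy. One molecule keeps its translation and nearly all its rotation: the entropy term alone comes to -0.6 kcal/mol. The class is counted over 64 steps: their median correction is -6.5 kcal/mol, and four in five of them fall between -7.2 kcal/mol and -6.1 kcal/mol; the step told here lies inside that range. On a further step of the class take 6.5 kcal/mol off the electronic barrier and keep a margin of 0.7 kcal/mol: that held in at least four of five counted steps. Applied here the rule yields 84.4 kcal/mol, the calculation 84.3 kcal/mol; that leaves 0.1 kcal/mol, which is inside the margin.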